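Start at the reactant end of the path, with the reaction as drawn: `C[C@H:6]1[CH2:2][C:3](c2ccc(C(F)(F)F)cc2)=[N:8]1>>C/[CH:6]=[N:8]\[C:3](c1ccc(C(F)(F)F)cc1)=[CH2:2]`.

As drawn, from left to right, this step is a four-electron ring opening of a 1-azetine.

The starting material has a four-membered ring. Going round it, C6 carries a methyl group and one hydrogen, and C2 is a plain methylene. C3 carries an aryl ring with a trifluoromethyl group para to the point of attachment. N8 is double-bonded to C3 and single-bonded to C6.

Now read the right-hand side. The four-membered ring is gone. The methyl group is still on C6, C6 is doubly bonded to N8, and N8 is singly bonded to C3. C3 still holds the aryl ring, and it now has C2 as a terminal methylene. The nitrogen stays joined to both C3 and C6, so it ends up in the middle of the chain. Nothing is added or taken away, and both sides have the same formula.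

The bookkeeping is short. C2-C6 breaks. C2-C3 rises to a double bond. N8-C6 rises to a double bond. C3-N8 drops to a single bond. Four bonds change, and one of them is lost outright.

A chemist holding this drawing has a few plain questions. How high is the climb to get this ring open? Where along the path does the transition state lie? How far has the breaking bond gone by then? How many stages does the path have? And how do the two ends of the path compare in energy?

Two conventions come ahead of any figures. Energies are given in electronic energy at B3LYP-D3(BJ)/def2-SVP in the gas phase, unless something else is named, and a barrier is counted from the minimum at the reactant end of the path. Also, bond orders are Wiberg bond orders in the IAO basis.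

The bond to watch is C2-C6, the one that breaks. Look at the distance between those two ring carbons on the way up. Partway up, 23% into the stretch of the path in which the bonds change, the electronic energy at B3LYP-D3(BJ)/def2-SVP in the gas phase stands at 30.1 kcal/mol above the minimum at the reactant end of the path; C2-C6 is 1.96 Å long (bond order 0.81).

Next comes the top of the climb. The transition state comes at 45% of the stretch of the path in which the bonds change. Getting there costs a 38.1 kcal/mol barrier in electronic energy above the minimum at the reactant end of the path at B3LYP-D3(BJ)/def2-SVP in the gas phase. Beside that figure stands a 41.6 kcal/mol barrier in electronic energy above the minimum at the reactant end of the path at ωB97M-V/def2-TZVP//B3LYP-D3(BJ)/def2-SVP in the gas phase. Judged by how far the bond changes have come, the transition state is central. Along the path the bonds change in one stage.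

Now back to the breaking bond. C2-C6 is half changed at 47% of the stretch of the path in which the bonds change.

The next spot to look at lies over the top, with the same two carbons in view. 50% into the stretch of the path in which the bonds change, the electronic energy at B3LYP-D3(BJ)/def2-SVP in the gas phase stands at 37.7 kcal/mol above the minimum at the reactant end of the path; C2-C6 is 2.21 Å long (bond order 0.46).

The point at 50% of that stretch is not the path's end: its energy stands 40.5 kcal/mol above the minimum at the product end of the path. The calculation gives a reaction energy of -2.8 kcal/mol in electronic energy between the minima at the two ends of the path at B3LYP-D3(BJ)/def2-SVP in the gas phase.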